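Read off the drawing: the left side is one molecule, `CS[C:6](=[S:1])[O:5][C@:2](C)(C(C)=O)[CH3:7]`, with an acetyl group and a methyl group on C2 and a methylthio group on C6. The right side is two molecules, `CS[C:6]([SH:1])=[O:5]` and `CC(=O)[C:2](C)=[CH2:7]`. As drawn, from left to right, this step is a Chugaev elimination.

The reactant is a dithiocarbonate ester, and O5 links its C6 to the quaternary carbon C2. C7 is a methyl carbon on C2, and H7 is one of its three hydrogens. S1 is the thiocarbonyl sulfur on C6. The sulfur-bearing product keeps C6, now a carbonyl carbon with O5 as its oxygen, and S1 is a thiol sulfur carrying the former H7. The other product is an enone, with its new double bond C7-C2 directly attached to the acetyl carbonyl carbon. The H7-S1 bond is new on the product side. The H7-C7 bond and the C2-O5 bond are gone. C7-C2 rises to a double bond, O5-C6 rises to a double bond, and C6-S1 drops to a single bond. Neither side carries a formal charge. The transition state has the reacting atoms in a ring of six atoms and is s-cis: the non-reacting carbonyl group on C2 has its oxygen on the same side of its bond to C2 as the forming double bond C7-C2.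

The level is B3LYP-D3(BJ)/def2-SVP in the gas phase, for geometries and harmonic frequencies too; the class is one in which one molecule becomes two; both reaction energies are taken between the separate, relaxed molecules of the two sides, the reactant side's energy being taken off the product side's; free energies are for ideal gases at 298.15 K, each species at 1 atm. The electronic reaction energy of this step, 12.1 kcal/mol, becomes -5.6 kcal/mol in free energy: the correction amounts to -17.7 kcal/mol. The entropy term alone comes to -14.3 kcal/mol: two molecules move and turn freely where one did, and what was vibration is now free motion; the remaining -3.4 kcal/mol of the correction comes from zero-point energy and thermal enthalpy. For the 8,144 computed steps of whatever class in which one molecule becomes two, the largest with 24 non-hydrogen atoms, around a median of -15.1 kcal/mol, four in five of the corrections lie from -17.1 kcal/mol to -13.3 kcal/mol; a step of an unknown class can go by this: take 15.1 kcal/mol off its electronic reaction energy, give or take 2.0 kcal/mol. The margin is too narrow for some kinds of splitting, though, which take off about 18 kcal/mol. -18.1 kcal/mol is the median correction of 152 counted steps of this one class; four in five of them lie from -19.3 kcal/mol to -17.2 kcal/mol; this step's own correction lies inside that range. For a further step of the class: take 18.1 kcal/mol off its electronic reaction energy to obtain the one in free energy; margin 1.2 kcal/mol, that range's farthest reach from its median; it is the correction's spread that the margin measures: how accurate the reaction energy is at this level is another matter. For this step the count of molecules alone leads to -3.0 kcal/mol, the calculation to -5.6 kcal/mol: a gap of 2.6 kcal/mol, outside the count's margin of 2.0 kcal/mol. The class's rule, worked likewise: 12.1 kcal/mol less 18.1 kcal/mol gives -6.0 kcal/mol, 0.4 kcal/mol from the computed -5.6 kcal/mol, inside the class's margin of 1.2 kcal/mol; here the class's rule comes nearer.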